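`[H]/N=[C:7](/N(C)N)[C:4](=[O:8])[NH:9]O`

The bonds to be made and broken are N9-C7, C4-C7 and N9-C4: which is which? You read that from the reaction as drawn: `[H]/N=[C:7](/N(C)N)[C:4](=[O:8])[NH:9]O>>[O+:8]#[C-:4].[H]/N=[C:7](/N(C)N)[NH:9]O`. In this step, as in every member of its class, a carbon-nitrogen bond forms, a carbon-carbon bond breaks, a carbon-nitrogen bond breaks and a carbon-oxygen double bond becomes a triple bond; the members are steps that start from one molecule, all from a public data set and recomputed here. Membership goes by the changing bonds and by which of them share an atom, not by what else the molecule bears; the largest member has 10 non-hydrogen atoms.

What are you looking at? The reactant is one open-chain molecule. C7 carries three groups: an imine nitrogen with its hydrogen, a nitrogen bearing a methyl group and an amino group, and C4. C4 is a carbonyl carbon, holding O8 by a double bond and N9 by a single bond. And N9? It bears one hydrogen and a hydroxyl group, which makes the C4 end of the molecule a hydroxamic acid group.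

Now take the changes bond by bond. N9-C7 forms. C4-C7 breaks, and N9-C4 breaks. What is new on the product side? C4 and O8 stand apart as carbon monoxide, drawn with a triple bond, a formal negative charge on C4 and a formal positive charge on O8. In the second product, C7 bears N9 in the place of C4. And the saddle point? Three of the four labelled atoms form a ring there, and the other labelled atom lies outside it.

The two barriers told here count from the minimum at the reactant end of the path; in this class one molecule passes through the saddle point; all at B3LYP-D3(BJ)/def2-SVP in the gas phase, the geometries and harmonic frequencies too. The zero-point energy is the vibrational energy left at absolute zero; the saddle point's share less the starting point's is added to the electronic barrier. For this step the calculation gives 81.1 kcal/mol in electronic energy and 78.3 kcal/mol with zero-point energy: its correction is -2.8 kcal/mol. 61 steps of the class are counted: their median correction is -3.0 kcal/mol, and four of five run from -3.6 kcal/mol to -2.3 kcal/mol; this step's correction lies inside that range. A margin of 0.7 kcal/mol around the electronic barrier less 3.0 kcal/mol took in at least four in five of these steps: keep it for a further step. On this step the rule predicts 78.1 kcal/mol, the calculation finds 78.3 kcal/mol, 0.2 kcal/mol away, inside the margin.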